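The step reads `[Au+:5]<-1(<-[C:1]2N(C=CN2c2c(C)cccc2C)c2c(cccc2C)C)<-[C:3](#[C:7]1C)c1c([OH:6])c(cc(c1)Cl)[C@@]1([OH:4])c2cc(ccc2NC1=O)C(F)(F)F>>[Au:5](<-[C:1]1N(C=CN1c1c(cccc1C)C)c1c(C)cccc1C)[c:3]1[c:7](C)[oH+:6]c2c1cc(cc2[C@]1(c2c(NC1=O)ccc(c2)C(F)(F)F)[OH:4])Cl`. Start at the trifluoromethyl group, which sits on the benzene ring of an oxindole. The lactam of that oxindole holds a nitrogen, a carbonyl and a quaternary carbon, and this carbon carries the hydroxyl O4. The same carbon is bonded to another benzene ring, which bears a chlorine. On that ring the hydroxyl O6-H6 stands between the oxindole carbon and the ring carbon bonded to C3. C3 belongs to the alkyne C3-C7, and C7 carries a methyl group. From this alkyne the walk reaches Au5. An arrow in the drawing marks a ligand atom that lends electrons to the metal, and neighbouring carbons with arrows are held side-on as one unit. Both geometries and energies rest on the neural network potential OrbMol v2. The ligands on Au5 at the start include a dixylyl imidazolylidene carbene. The system holds one positive charge in all, and no counterion was included. By the drawing, C7-O6 forms, and Au5-C7 breaks. The step is the closure of a five-membered ring by a neighbouring heteroatom on a gold-bound alkyne. After the step O6 and C7 belong to a furan ring fused to the chlorinated benzene, with Au5 on C3 and H6 still on O6.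

The drawing gives no distances. How far apart are C7 and O6 as the ring forms? At the saddle point C7-O6 is 1.84 Å, after the step 1.53 Å. How far has Au5 parted from C7? Au5-C7 comes to 2.95 Å at the saddle point, against 2.23 Å before the step and 3.05 Å after the step. Does the metal tighten its grip on C3? Au5-C3 is 2.06 Å at the saddle point, against 2.20 Å before the step and 2.05 Å after the step. How does the metal swing around C3? The angle Au5-C3-C7 reads 121° at the transition state, against 75° before the step and 128° after the step. What shape does the metal site take, with its carbene and C3? The angle C1-Au5-C3 is 175° both at the saddle point and after the step. What becomes of the alkyne? Before the step C3-C7 is 1.23 Å, at the saddle point 1.29 Å, after the step 1.33 Å. Does H6 keep its contact with O4 along the way? Before the step the distance H6···O4 is 1.8 Å, at the saddle point 1.8 Å, after the step 1.7 Å.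

What does the ring closure cost in energy? OrbMol v2 imitates ωB97M-V/def2-TZVPD, and a small network taught at that level on similar steps corrected the electronic energies. The electronic energies hold no zero-point energy. Gas-phase electronic energy is meant, measured from the first minimum. The path makes a climb of 16.9 kcal/mol to the saddle point. The path started from a single starting conformer. Counted from the start, the final form is 15.0 kcal/mol higher. The final form has a return barrier of 1.9 kcal/mol. The reverse barrier stays below one kcal/mol once zero-point energy is added. In one direction, forward or back, the barrier is near the method's error. The other steps of the cycle were not computed.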